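`N[c:1]1[o:4][cH:9][n:7][cH:2]1`

Let us start with what stays put on the board. Both reactions begin from a five-membered ring that holds O4 and N7, and both end at a three-membered ring with a carbonyl group hanging from C2. In both, C2-C9 forms and C9-O4 breaks, and the reacting atoms at the transition state form a ring of four atoms. Here is the amino member, `N[c:1]1[o:4][cH:9][n:7][cH:2]1>>N[C:1](=[O:4])[C@@H:2]1[N:7]=[CH:9]1`, and beside it the methyl member, `C[c:1]1[o:4][cH:9][n:7][cH:2]1>>C[C:1](=[O:4])[C@@H:2]1[N:7]=[CH:9]1`.

What we change is the group on C1, an amino group in one case and a methyl group in the other. C1 itself is an end of neither of those two bonds. It is joined to O4, the atom that lets go of C9, and to C2, the atom that takes C9 up. We are next to the action on both sides.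

What do we want to know? How high is each barrier? Does the group on C1 change how far the two bonds have come at the top? Where does each step end?

A word on bookkeeping for the energies: barriers are counted from the minimum at the reactant end of the path; unless something else is named they are given in electronic energy, in the gas phase, at ωB97M-V/def2-TZVP//B3LYP-D3(BJ)/def2-SVP. With that settled, the calculation finds that from the methyl member to the amino member the barrier in electronic energy above the minimum at the reactant end of the path at ωB97M-V/def2-TZVP//B3LYP-D3(BJ)/def2-SVP in the gas phase goes down by 9.5 kcal/mol, from 88.7 kcal/mol to 79.2 kcal/mol.

Now to the two transition states, and for this we need a yardstick: by bond order is meant the Wiberg bond order in the IAO basis, at B3LYP-D3(BJ)/def2-SVP. O4 is bonded to C1, and the bond we ask about at the start is C9-O4. In the optimised structures, at the transition state of the amino member, C9-O4 is further along than C2-C9. Turning to the other case, at the transition state of the methyl member, C9-O4 is further along than C2-C9. How do the shares of change look when we set one case beside the other? Computed bond orders tell us that the two members are about the same in the mean share of their change in bond order that the two forming and breaking bonds have made, the share of its change in bond order that C2-C9 has made, the share of its change in bond order that C9-O4 has made and the synchronicity, all at the transition state. As for the place on the path, the transition state is central in both members.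

That leaves the far end of each step, where C1 carries the carbonyl oxygen O4 and the varied group sits directly on that carbonyl carbon. At that end, the reaction energy in electronic energy between the minima at the two ends of the path at ωB97M-V/def2-TZVP//B3LYP-D3(BJ)/def2-SVP in the gas phase for the methyl member, 41.4 kcal/mol, is higher than that for the amino member, 24.2 kcal/mol.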